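`[CH:9]#[N+:2][CH2-:6].FC(F)[C:3]#[CH:4]>>FC(F)[C:3]1=[CH:4][CH2:6][N:2]=[CH:9]1`

`O=[N+]([O-])c1ccc([C:9]#[N+:2][CH2-:6])cc1.FC(F)[C:3]#[CH:4]>>O=[N+]([O-])c1ccc([C:9]2=[N:2][CH2:6][CH:4]=[C:3]2C(F)F)cc1`

Taken from left to right as drawn, each of the two reactions is a 1,3-dipolar cycloaddition of a nitrile ylide to an alkyne.

Both reactions start from one alkyne, with the difluoromethyl group on C3 and a hydrogen on C4. In both, the left-hand ylide contains the chain C9, N2, C6, with a triple bond between C9 and N2, a positive formal charge on N2 and a negative formal charge on the methylene carbon C6. The right-hand side of each reaction is a single molecule with a five-membered ring. That ring runs from C9 through N2, C6, C4 and C3 back to C9. Two bonds form, C9-C3 and C6-C4, and each joins an end of the ylide to a carbon of the alkyne. No bond is gone outright. C3-C4 is triple on the left-hand side and double on the right-hand side, and C9-N2 is likewise triple on the left-hand side and double on the right-hand side. The formal charges on N2 and C6 are absent from the right-hand side. The hydrogen member has a hydrogen on C9, and the 4-nitrophenyl member has a 4-nitrophenyl group there. This is the one group that is changed. C9 is itself an atom whose bonds change, and the group sits directly on it on each side: at the end of the chain in the ylide, and on the ring carbon between N2 and C3 in the product. The nitro group stands further off, across the benzene ring.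

For both members the reaction energy is taken between the separate, relaxed molecules of the two sides, right-hand side less left-hand side; reactants and products keep the structures optimised at B3LYP-D3(BJ)/def2-SVP, where their harmonic frequencies are computed as well; lower means further towards the negative; at 1.0 kcal/mol or less apart, two reaction energies are too close to call; only the kind of energy changes; level and medium stay B3LYP-D3(BJ)/def2-SVP and the gas phase; in the zero-point-corrected energy each molecule's electronic energy is raised by the zero-point energy of its harmonic vibrations. Taken in electronic energy, the reaction energy is -97.2 kcal/mol in the hydrogen member's case and -98.1 kcal/mol in the 4-nitrophenyl member's; with a difference of 0.9 kcal/mol no lower member is named. In the zero-point-corrected energy the reaction energy of the hydrogen member is -90.9 kcal/mol and that of the 4-nitrophenyl member -92.3 kcal/mol; the difference comes to 1.4 kcal/mol, and the lower value belongs to the 4-nitrophenyl member. The 4-nitrophenyl member's reaction energy less the hydrogen member's equals the energy of an exchange on paper, in which the 4-nitrophenyl member's reaction runs forwards and the hydrogen member's backwards. Between electronic energy and the zero-point-corrected energy the shifts in reaction energy are +6.3 kcal/mol for the hydrogen member, +5.8 kcal/mol for the 4-nitrophenyl member: the difference goes from -0.9 kcal/mol to -1.4 kcal/mol, a change of 0.5 kcal/mol. For this class the count runs over 330 pairs, which draw on 305 reactions: the median sizes are 5.7 kcal/mol for the shift of a reaction energy and 0.1 kcal/mol for the change of a difference; in eight pairs out of ten the change stays at 0.5 kcal/mol or less; for the 193 pairs that can be ranked in electronic energy, the ranking in the zero-point-corrected energy is the same in 187, reversed in none and too close to call in 6; this pair is one of the pairs counted for the class. For a pair of the class that was not counted, take the difference in the zero-point-corrected energy to be its value in electronic energy: within 0.5 kcal/mol of that value eight times out of ten; in 187 of the 193 ranked pairs the lower member stays the same; a difference changes by 0.1 kcal/mol in the median, a reaction energy on its own shifts by 5.7 kcal/mol: at least twice as much; what is measured is the change of the kind of energy, not the error of the harmonic treatment. The rule, applied to this pair, misses by 0.5 kcal/mol, within the 0.5 kcal/mol allowed; and a ranking is possible in the zero-point-corrected energy (the 4-nitrophenyl member lower) but not in electronic energy.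

How often such an estimate holds was counted on some computed cases of the class; for further cases it may hold less often.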